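The bonds to be made and broken are read from the labels of the reaction `C[Si:9](C)(C)[CH2:5][C:7](c1ccc(C#N)cc1)=[O:1]>>C[Si:9](C)(C)[O:1][C:7](c1ccc(C#N)cc1)=[CH2:5]`: Si9-O1 forms and Si9-C5 breaks. As drawn, from left to right, this step is a 1,3-shift of a silyl group from carbon to oxygen. The reactant is an aryl ketone. Its carbonyl carbon C7 carries a double bond to O1, a single bond to the methylene carbon C5 and a single bond to a benzene ring. That six-membered ring bears a cyano group at the position para to C7. C5 carries two hydrogens and is joined on its other side to Si9. Si9 is a tetravalent silicon with three methyl groups, and C5 is its fourth substituent. O1 is a terminal carbonyl oxygen, bonded to C7 alone in the reactant. The chain that joins Si9 to O1 runs through C5 and C7, so the silyl group passes between the two ends of the three-atom unit C5, C7 and O1. In the same step, C5-C7 rises to a double bond and C7-O1 drops to a single bond. The three methyl groups on silicon, the two hydrogens on C5, the benzene ring and the cyano group stand unchanged on both sides of the arrow. The product `[CH2:5]=[C:7]([O:1][Si:9](C)(C)C)c1ccc(C#N)cc1` is a silyl enol ether: O1 now bears Si9 and C7, and C5 is a terminal methylene carbon doubly bonded to C7. Counted from the reactant at its lowest located minimum: electronic energies, gas phase, geometries from B3LYP-D3(BJ)/def2-SVP throughout. 31.0 kcal/mol at M06-2X/def2-TZVP, 30.5 kcal/mol at ωB97M-V/def2-TZVP: this step's barrier moves by -0.5 kcal/mol between the two. Of its class 83 steps are computed alike: for them that move has a median of -0.6 kcal/mol, and eight of ten lie between -0.9 kcal/mol and -0.4 kcal/mol: this step lies inside that span. What to allow for on a next step of this class computed alike: 0.3 kcal/mol around the barrier at M06-2X/def2-TZVP with the class's median added, as in eight of ten or more of these steps. For this step too the sum came within the allowance: 30.4 kcal/mol, 0.1 kcal/mol from its barrier at ωB97M-V/def2-TZVP; without the median added the miss is 0.5 kcal/mol; this step is itself among the 83 steps counted.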